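Let us take this slowly, at the board. Two bonds have to be made in `C[C:1]#[N+:7][N-:6]c1ccccc1.CCO[C:8]#[CH:9]>>CCO[c:8]1[c:1](C)[n:7][n:6](-c2ccccc2)[cH:9]1`, namely C1-C8 and N6-C9, and the drawing marks no bond as broken outright. We read the left side atom by atom. One molecule is `C[C:1]#[N+:7][N-:6]c1ccccc1`: a methyl group sits on C1, C1 is joined to N7 by a triple bond, N7 is joined to N6, and N6 carries a phenyl group. N7 bears a formal positive charge and N6 a formal negative charge. The other molecule is `[CH:9]#[C:8]OCC`: C8 and C9 are joined by a triple bond, C8 carries an ethoxy group and C9 carries a hydrogen.

Now the right side, which is `CCO[c:8]1[cH:9][n:6](-c2ccccc2)[n:7][c:1]1C`. The ring of the product has five atoms. Three of them come from the molecule with the phenyl group and two from the molecule with the ethoxy group. We walk round it: C8, C1, N7, N6, C9, and back to C8. So C1 meets C8, the carbon with the ethoxy group, and N6 meets C9, the carbon with the hydrogen. The methyl group stays on C1, the ethoxy group on C8 and the phenyl group on N6. C1-N7 and C8-C9, each drawn as a triple bond on the left, stand as ring bonds on the right.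

The step drawn here, read from left to right, is a 1,3-dipolar cycloaddition of a nitrile imine to an alkyne. The path runs in one stage.

We fix our terms now, for everything that comes next. What follows is electronic energy at B3LYP-D3(BJ)/def2-SVP in the gas phase wherever nothing else is named, with each barrier counted from the complex of the two partners. The charges are IAO charges and the bond orders are of Wiberg's kind, in the IAO basis.

Where on the path does the transition state lie? The transition state is reached at 18% of the stretch of the path in which the bonds change. How far have the two forming bonds come there? Early or late is judged here by the bond orders: on average the two forming bonds have come 15% of their way at the transition state (early under 40%, late over 60%), which makes it early; the place on the way, in per cent of the stretch, is a second measure. And how high is the barrier? In the calculation the climb comes out as a 9.7 kcal/mol barrier in electronic energy above the complex of the two partners at B3LYP-D3(BJ)/def2-SVP in the gas phase. Right beside it the calculation also has an 11.6 kcal/mol barrier in electronic energy above the complex of the two partners at ωB97M-V/def2-TZVP//B3LYP-D3(BJ)/def2-SVP in the gas phase.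

Now we turn to the atoms that meet: C1 with C8, and N6 with C9. 49% into the stretch of the path in which the bonds change, the electronic energy at B3LYP-D3(BJ)/def2-SVP in the gas phase stands at 11.3 kcal/mol below the complex of the two partners; C1-C8 is 1.75 Å long (bond order 0.80), N6-C9 is 2.26 Å long (0.55).

We keep our eyes on the same two pairs of atoms, C1 with C8 and N6 with C9. 100% into that stretch the energy stands at -77.4 kcal/mol; C1-C8 is 1.45 Å long (bond order 1.17), N6-C9 is 1.47 Å long (1.11).

The point at 100% of that stretch is not the path's end: its energy stands 27.0 kcal/mol above the minimum at the product end of the path. The calculation gives a -104.4 kcal/mol reaction energy in electronic energy between the minima at the two ends of the path at B3LYP-D3(BJ)/def2-SVP in the gas phase.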